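What do people mean by the barrier of this step, when I keep finding several different numbers for the same saddle point?

Two bonds have to be made, and the labels in `FC(F)(F)[C:5]([CH:1]=[CH2:2])=[CH2:6].CC(=O)OC[CH:4]=[O:7]>>CC(=O)OC[C@H:4]1[CH2:2][CH:1]=[C:5](C(F)(F)F)[CH2:6][O:7]1` name them: C2-C4 and C6-O7. Nothing comes apart completely on the way. C4-O7 drops to a single bond, C2-C1 drops to a single bond and C5-C6 drops to a single bond, and C1-C5 rises to a double bond. Read the left side slowly. One molecule is a chain of four carbons, C2, C1, C5 and C6, with a trifluoromethyl group on C5 and a methylene end at C2 and at C6. The other holds the carbon-oxygen double bond C4-O7, with an acetoxymethyl group on C4. On the right, C4, C2, C1, C5, C6 and O7 close a six-membered ring. The step drawn here, read from left to right, is a hetero-Diels-Alder reaction of a diene with a heterodienophile. The saddle point we are talking about has the reacting atoms in a ring of six atoms, and it is the endo one, with acetoxymethyl as the reference group.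

Now your question. A barrier is a difference between two energies, and a quoted figure carries four tags: the kind of energy, the zero it is counted from, the level of theory and the medium. How high does the saddle point stand once all four are fixed? What happens to that height when the level changes and the structures stay? What happens when a continuum takes the place of the gas phase? And where does the step end?

Let us fix the tags. For this answer, unless the sentence names something else, read every energy as electronic energy at ωB97M-V/def2-TZVP on geometries from B3LYP-D3(BJ)/def2-SVP in the gas phase and every barrier as measured from the separated molecules. Fixed like that, the step has a 21.9 kcal/mol barrier in electronic energy above the separated molecules at ωB97M-V/def2-TZVP//B3LYP-D3(BJ)/def2-SVP in the gas phase.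

Now the level of theory. Level after level on the same structures (the saddle point and the minima on both sides, from B3LYP-D3(BJ)/def2-SVP), the barrier in electronic energy above the separated molecules in the gas phase reads 15.6 kcal/mol at B3LYP-D3(BJ)/def2-SVP, 20.8 kcal/mol at M06-2X/6-311+G(d,p), 17.0 kcal/mol at PBE0-D3(BJ)/def2-TZVP, 22.9 kcal/mol at ωB97X-D/def2-TZVP and 21.9 kcal/mol at ωB97M-V/def2-TZVP. Take the geometry's own level as the reference, and read each shift against it. In the calculation, going from B3LYP-D3(BJ)/def2-SVP to M06-2X/6-311+G(d,p)//B3LYP-D3(BJ)/def2-SVP, in electronic energy in the gas phase, raises the barrier, counted from the separated molecules, by 5.2 kcal/mol. Likewise, going from B3LYP-D3(BJ)/def2-SVP to PBE0-D3(BJ)/def2-TZVP//B3LYP-D3(BJ)/def2-SVP, in electronic energy in the gas phase, raises the barrier, counted from the separated molecules, by 1.4 kcal/mol. For the third comparison, going from B3LYP-D3(BJ)/def2-SVP to ωB97X-D/def2-TZVP//B3LYP-D3(BJ)/def2-SVP, in electronic energy in the gas phase, raises the barrier, counted from the separated molecules, by 7.3 kcal/mol.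

Last comes the medium, and three continuum treatments stand beside the gas phase. The barrier, counted from the separated molecules, rises by 2.0 kcal/mol on the way from the gas phase into a conductor-like polarizable continuum model of acetonitrile, at B3LYP-D3(BJ)/def2-SVP, in electronic energy. With the next treatment, the barrier, counted from the separated molecules, rises by 1.5 kcal/mol on the way from the gas phase into the SMD (solvation model based on density) continuum model of acetonitrile, at B3LYP-D3(BJ)/def2-SVP, in electronic energy. With the third, the barrier, counted from the separated molecules, moves by 0.9 kcal/mol on the way from the gas phase into the SMD (solvation model based on density) continuum model of toluene, at B3LYP-D3(BJ)/def2-SVP, in electronic energy: the two values count as about the same.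

That leaves the end of the path. The step ends with a reaction energy of -24.8 kcal/mol in electronic energy between the minima at the two ends of the path at B3LYP-D3(BJ)/def2-SVP in the gas phase. The calculation also finds a reaction energy of -25.7 kcal/mol in electronic energy between the minima at the two ends of the path at ωB97M-V/def2-TZVP//B3LYP-D3(BJ)/def2-SVP in the gas phase.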